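Let us stand at the board and start with what is drawn: `COC(=O)C[C:6]#[N+:1][N-:3]/[CH:2]=[CH:5]/C>>COC(=O)C[C:6]1=[N:1][N:3]=[CH:2][C@@H:5]1C`. On the left we have an open chain. C6 carries a methylene group, and that methylene group carries the ester group. C6 is triply bonded to N1, N1 is bonded to N3, and N3 is bonded to C2 of a carbon-carbon double bond. The other end of that double bond, C5, carries a methyl group and one hydrogen. N1 bears the formal positive charge and N3 the formal negative charge. On the right the two ends of this chain are joined, and we count a five-membered ring of C6, N1, N3, C2 and C5. The methyl group stays on C5, and the methylene group with its ester stays on C6, outside the ring.

The step drawn here, read from left to right, is a 1,5-electrocyclisation of an N-vinyl nitrile imine.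

The new bond as drawn is C6-C5. C2-C5 drops to a single bond, and N3-C2 rises to a double bond. C6-N1 is drawn triple on the left and double on the right.

We take the saddle point of this step and the minima on both sides as optimised at B3LYP-D3(BJ)/def2-SVP. Every other level we bring in is a single point on those geometries. Two questions now stand on the board. How high is the barrier to closing this ring? And by how much does that number differ from one level to the next?

Let us fix our terms: unless something else is named, barriers are counted from the reactant at its lowest located minimum and given in electronic energy, in the gas phase, at B3LYP-D3(BJ)/def2-SVP. At the level of the optimisation, the calculation gives a 16.7 kcal/mol barrier in electronic energy above the reactant at its lowest located minimum at B3LYP-D3(BJ)/def2-SVP in the gas phase. The first single point comes to a 15.8 kcal/mol barrier in electronic energy above the reactant at its lowest located minimum at M06-2X/6-311+G(d,p)//B3LYP-D3(BJ)/def2-SVP in the gas phase. The second single point comes to a 15.4 kcal/mol barrier in electronic energy above the reactant at its lowest located minimum at ωB97X-D/def2-TZVP//B3LYP-D3(BJ)/def2-SVP in the gas phase.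

Now the other end of the path: how much energy separates the reactant and the product? The optimised minima give a -38.8 kcal/mol reaction energy in electronic energy between the reactant and the product, each at its lowest located minimum at B3LYP-D3(BJ)/def2-SVP in the gas phase. The first single point yields a -48.4 kcal/mol reaction energy in electronic energy between the reactant and the product, each at its lowest located minimum at M06-2X/6-311+G(d,p)//B3LYP-D3(BJ)/def2-SVP in the gas phase. The second yields a -47.8 kcal/mol reaction energy in electronic energy between the reactant and the product, each at its lowest located minimum at ωB97X-D/def2-TZVP//B3LYP-D3(BJ)/def2-SVP in the gas phase.

Back to the barrier and our second question, taking the levels in the same order. With B3LYP-D3(BJ)/def2-SVP as the reference, M06-2X/6-311+G(d,p)//B3LYP-D3(BJ)/def2-SVP moves the barrier, counted from the reactant at its lowest located minimum, by no more than 0.9 kcal/mol, in electronic energy in the gas phase: the two values count as about the same. With B3LYP-D3(BJ)/def2-SVP as the reference, ωB97X-D/def2-TZVP//B3LYP-D3(BJ)/def2-SVP gives a barrier, counted from the reactant at its lowest located minimum, that is 1.3 kcal/mol lower, in electronic energy in the gas phase.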